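The forecaster could see the structures and the bonds that change; it could see no number of the calculation. This is the step as drawn: `[c:9]1(c(SC)c(NC)nc(N2CCN(C)CC2)n1)[Cl:5].c1ccc[c:6]([O-:7])c1>>c1[c:6](cccc1)[O:7][c:9]1nc(nc(c1SC)NC)N1CCN(C)CC1.[Cl-:5]`. As drawn, the step is an attack of an anion on a halogen-bearing aromatic carbon. The ring is a pyrimidine, and C9 bears Cl5 and stands between a ring nitrogen and the ring carbon with the methylthio group. On the other partner, C6 bears the charged oxygen O7. As drawn, C9-O7 forms and C9-Cl5 breaks.

The forecaster reasoned that the ring nitrogen next to C9 would activate the site. It reasoned that the methylamino and piperazinyl groups would work against attack by donating into the ring. The methylthio group should offer only modest help with the developing charge. The forecaster judged the phenoxide a soft and fairly weak nucleophile. The phenoxide should also cling to the methylamino hydrogen in a weak contact before attack, and that contact would be largely given up at the saddle point. The forecaster concluded that all of this would push the barrier up. The forecaster reasoned that the deactivated ring and weak nucleophile would leave the carbon-oxygen bond substantially formed at the saddle point. It expected the bond to chlorine to be clearly stretched, with chloride departure coupled to the addition.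

Energies and geometries rest on the neural network potential OrbMol v2. Barriers start from the two partners' complex, in gas-phase electronic energy.

For the height of the climb, the calculation gives a barrier that comes to 17.9 kcal/mol. The blind guess of 20.0 kcal/mol for the barrier lay 2.1 kcal/mol too high. The overall step shows a reaction energy that comes to -17.1 kcal/mol from start to end of the path, with the products together as one complex. Only one starting arrangement and conformer of the partners was followed.

GFN2-xTB provided both the charges and the Wiberg bond orders. Between the partners, the phenoxide has given up electron density at the saddle point, and the substrate has taken up electron density at the saddle point. The saddle point has a bond order of 0.47 for C9-O7 at the saddle and a bond order of 0.88 for C9-Cl5. The phenoxide's own bond between carbon and oxygen comes with a bond order of 1.22 for C6-O7.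

The new bond to oxygen comes with a C9-O7 length of 1.35 Å at the end of the path and a C9-O7 distance of 1.81 Å at the transition state. The guess of 1.85 Å for C9-O7 came out 0.04 Å too long. The bond to chlorine shows C9-Cl5 measuring 1.75 Å at the path's start and a C9-Cl5 distance of 1.80 Å in the transition structure. The guess of 2.10 Å for C9-Cl5 came out 0.30 Å too long. The potential approximates ωB97M-V/def2-TZVPD. The energy of the saddle point was lowered by three tenths of a kcal/mol, to agree with DFT on similar steps.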